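In `O/[CH:8]=[CH:6]/[C:7](=[O:1])[OH:5]` the carboxylic acid carbon C7 carries the carbonyl oxygen O1 and the hydroxyl oxygen O5, and it is joined to C6. C6 is double-bonded to C8, and C8 bears a hydroxyl group of its own. The product `O[CH:8]([OH:5])[CH:6]=[C:7]=[O:1]` has both hydroxyl groups on C8, while C6, C7 and O1 stand in a row of two cumulated double bonds. Reading one structure against the other gives the changes. C8-O5 forms and C7-O5 breaks, so the hydroxyl group moves as a whole from C7 to C8. C8-C6 drops to a single bond and C7-C6 rises to a double bond. At the saddle point O5 is held between its old and its new carbon, and O5, C7, C6 and C8 make up a ring of four atoms; O1 lies outside that ring, attached to C7. The saddle point and the minima on both sides of it were optimised at B3LYP-D3(BJ)/def2-SVP; each further level is a single point on those structures.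

Two questions are open. How high is the barrier for passing the hydroxyl group across this ring of four? How far does the number differ when another level evaluates the same structures? A convention is needed for the energies: what follows is electronic energy at B3LYP-D3(BJ)/def2-SVP in the gas phase wherever nothing else is named, with each barrier counted from the minimum at the reactant end of the path. For the barrier, keeping the structures of the saddle point and of the minima on both sides as B3LYP-D3(BJ)/def2-SVP gave them, the barrier in electronic energy above the minimum at the reactant end of the path in the gas phase is 57.0 kcal/mol at B3LYP-D3(BJ)/def2-SVP, 57.2 kcal/mol at B3LYP/def2-SVP, 60.1 kcal/mol at M06-2X/def2-TZVP and 56.8 kcal/mol at ωB97M-V/def2-TZVP.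

The second quantity is the energy of the product side against the reactant side. The geometry's own level yields a reaction energy in electronic energy between the minima at the two ends of the path at B3LYP-D3(BJ)/def2-SVP in the gas phase that comes to 28.3 kcal/mol. Leaving out the dispersion term gives a reaction energy in electronic energy between the minima at the two ends of the path at B3LYP/def2-SVP//B3LYP-D3(BJ)/def2-SVP in the gas phase that comes to 28.3 kcal/mol. Next stands a reaction energy in electronic energy between the minima at the two ends of the path at M06-2X/def2-TZVP//B3LYP-D3(BJ)/def2-SVP in the gas phase that comes to 24.9 kcal/mol. The remaining level has a reaction energy in electronic energy between the minima at the two ends of the path at ωB97M-V/def2-TZVP//B3LYP-D3(BJ)/def2-SVP in the gas phase that comes to 25.0 kcal/mol.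

The shifts of the barrier against the geometry's own level come in the same order. Going from B3LYP-D3(BJ)/def2-SVP to B3LYP/def2-SVP//B3LYP-D3(BJ)/def2-SVP, in electronic energy in the gas phase, moves the barrier, counted from the minimum at the reactant end of the path, by 0.2 kcal/mol, which counts as about the same. Going from B3LYP-D3(BJ)/def2-SVP to M06-2X/def2-TZVP//B3LYP-D3(BJ)/def2-SVP, in electronic energy in the gas phase, raises the barrier, counted from the minimum at the reactant end of the path, by 3.1 kcal/mol. Going from B3LYP-D3(BJ)/def2-SVP to ωB97M-V/def2-TZVP//B3LYP-D3(BJ)/def2-SVP, in electronic energy in the gas phase, moves the barrier, counted from the minimum at the reactant end of the path, by 0.2 kcal/mol, which counts as about the same.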